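`[RhH:5]<-1(<-[P](C)(C)C)(<-[C-:3]#[O+])(<-[CH:2]([C@H](c2ccccc2)C2C(CC3(CCCC3)OC=2O)=O)=[CH2:1]1)<-[C-]#[O+]`

Beside rhodium, labelled Rh5, sit the hydrogen H5, the side-on alkene carbons C1 and C2, and the phosphorus and carbon atoms of the other ligands: `[RhH:5]<-1(<-[P](C)(C)C)(<-[C-:3]#[O+])(<-[CH:2]([C@H](c2ccccc2)C2C(CC3(CCCC3)OC=2O)=O)=[CH2:1]1)<-[C-]#[O+]>>[Rh:5](<-[C-:3]#[O+])(<-[C-]#[O+])([C@@H:2]([C@H](c1ccccc1)C1=C(OC2(CCCC2)CC1=O)O)[CH3:1])<-[P](C)(C)C`. At C2 hangs a carbon that bears a phenyl ring and an oxygen-containing ring with a ketone and a hydroxyl group, and that ring joins a cyclopentane at a spiro centre. In the starting complex Rh5 bears trimethylphosphine and two carbon monoxide ligands. What happens here is a hydride shift from rhodium to the end carbon of a bound alkene. In the drawing C1-H5 forms while Rh5-H5 and Rh5-C1 break. Energies and coordinates rest on a neural network potential, OrbMol v2.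

The forecast was made blind: it had the structures, the kind of step and a remark on the starting form, and no number. The forecaster read the start as a crowded, saturated rhodium hydride whose alkene had to turn parallel to the Rh5-H5 bond before H5 could move. That turn was judged costly, as it weakened the flow of electron density from the metal into the alkene while the carbon monoxide ligands competed for the same density, and the electron-rich phosphine was thought to offset this only in part. Strain was also anticipated at C2, which became a tight alkyl carbon beside the stereocentre carrying the phenyl ring and the large ring, and the forecaster placed the barrier a little above that of a simple terminal alkene. The product was pictured as an unsaturated, roughly square-planar alkyl that lost the alkene's pi hold but gained a strong carbon-hydrogen bond and perhaps a stabilising contact from the new methyl group or a nearby aryl or oxygen. Relief of crowding was weighed against the hindered branched alkyl, and the forecaster settled on a slightly uphill step. The saddle point was imagined as a three-centre arrangement, with the rhodium-hydrogen bond only modestly stretched and the carbon-hydrogen distance still long.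

OrbMol v2 imitates ωB97M-V/def2-TZVPD; a small network trained at this level on like steps corrected its electronic energies. The electronic energies contain no zero-point energy, and a hydrogen moves in this step. Numbers mean gas-phase electronic energy, counted from the first minimum. The computation returns a barrier that comes to 15.5 kcal/mol. One starting conformer lies behind the barrier. The guess for the barrier, 13.0 kcal/mol, proved 2.5 kcal/mol too low. At the start the alkene lies across the line from Rh5 to H5, so its turn is part of the climb. The step ends 4.5 kcal/mol below its start, and the profile gives 20.0 kcal/mol for the reverse step. The guess for end minus start, 3.0 kcal/mol, proved 7.5 kcal/mol too high.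

Attention then moves to the atoms that take part in the shift. C1-H5 is 1.61 Å at the transition state and 1.09 Å after the step. For C1-H5 at the saddle point the guess was 1.75 Å, 0.14 Å too long. Before the step Rh5-H5 is 1.57 Å, at the transition state 1.62 Å. The guess for Rh5-H5 at the saddle point, 1.63 Å, was 0.01 Å too long. At the transition state Rh5-C1 is 2.27 Å, and at the transition state Rh5-C2 comes to 2.17 Å. At the saddle point C2-C1 measures 1.42 Å; it is 1.39 Å before the step and 1.53 Å after the step. The atoms around the moving hydrogen are placed by two angles: the angle C2-Rh5-H5 is 78° at the saddle point, and the angle Rh5-H5-C1 is 89° at the saddle. C3 is the carbon of a carbon monoxide ligand, and Rh5-C3 is 1.93 Å before the step, 1.97 Å in the transition state and 1.89 Å after the step. Forms with the ligands rearranged were not computed.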